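`FC(F)[C:4](=[CH2:2])[N-:8][N+:5]#[C:3]c1ccccc1>>FC(F)[C:4]1=[N:8][N:5]=[C:3](c2ccccc2)[CH2:2]1`

`Br[C:4](=[CH2:2])[N-:8][N+:5]#[C:3]c1ccccc1>>Br[C:4]1=[N:8][N:5]=[C:3](c2ccccc2)[CH2:2]1`

Read from left to right, both reactions drawn here are of one class: each is a 1,5-electrocyclisation of an N-vinyl nitrile imine.

The difluoromethyl member and the bromo member share the same working parts: an open chain running C3, N5, N8, C4, C2, with a phenyl group on C3 and a methylene end at C2. In each reactant, N5 carries a formal positive charge and N8 a formal negative one. C3-N5 is drawn as a triple bond, and C4-C2 as the alkene double bond. The two ends of the chain meet: C3-C2 forms, and this is the one new bond, so a five-membered ring closes. No bond breaks and no atom leaves. N8-C4 rises to a double bond, C4-C2 drops to a single bond, and C3-N5 is drawn as a double bond in the product. The one group that changes sits on C4: a difluoromethyl group in the difluoromethyl member, a bromine atom in the bromo member. C4 is next to C2, an end of the new bond, and is itself no end of that bond. Each product is a neutral ring with two nitrogens side by side, a methylene at C2, phenyl on C3, and the varied group still on C4.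

Both levels use one set of geometries, optimised at B3LYP-D3(BJ)/def2-SVP; a gap is called only where it is larger than 1.0 kcal/mol; the numbers compared are electronic energies in the gas phase; the zero of both barriers is the reactant at its lowest located minimum.

At M06-2X/def2-TZVP, the difluoromethyl member has a barrier of 18.9 kcal/mol and the bromo member one of 20.7 kcal/mol, a gap of 1.8 kcal/mol with the difluoromethyl member as the lower.

The difluoromethyl member's barrier stands at 13.9 kcal/mol and the bromo member's at 15.4 kcal/mol at ωB97M-V/def2-TZVP: the two lie 1.5 kcal/mol apart, and the difluoromethyl member has the lower barrier.

Going from M06-2X/def2-TZVP to ωB97M-V/def2-TZVP, the barrier of the difluoromethyl member moves by -5.0 kcal/mol, that of the bromo member by -5.3 kcal/mol; with its sign, as the bromo member's barrier less the difluoromethyl member's, the gap reads +1.8 kcal/mol and then +1.5 kcal/mol: a move of 0.3 kcal/mol.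

With 86 pairs of 59 reactions of this class counted, the sizes of the moves have these medians: 4.9 kcal/mol for a barrier, 0.1 kcal/mol for a gap; for eight of ten gaps the move is 0.3 kcal/mol or less; counted over the 25 pairs whose gap is called at M06-2X/def2-TZVP: the same order at ωB97M-V/def2-TZVP in 18, the other order in none, too close to call in 7; the count takes in this pair too.

Should a further pair of this class come up, carry the gap over from M06-2X/def2-TZVP to ωB97M-V/def2-TZVP unchanged and allow 0.3 kcal/mol, which covers eight cases of ten; a barrier by itself moves by 4.9 kcal/mol in the median, at least twice as far as a gap (0.1 kcal/mol); the 0.3 kcal/mol comes from the spread of the gaps' moves and says nothing of the error of either level.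

Worked on this pair: a move of 0.3 kcal/mol, within the allowance of 0.3 kcal/mol; the pair's order holds: the difluoromethyl member has the lower barrier at M06-2X/def2-TZVP and at ωB97M-V/def2-TZVP.

How often such an estimate holds was counted on some computed cases of the class; for further cases it may hold less often.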